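Note to self, reacting atoms first, in `C[N:1](O)/[CH:9]=[CH:4]\C#N>>C[N@+:1]1(O)[C@H:4](C#N)[CH-:9]1`: N1 carries a methyl group and a hydroxyl group on top of its bond to C9, C9 carries one hydrogen, and C4 carries one hydrogen and the cyano group. This step is classed by the bonds that change in it: a carbon-nitrogen bond forms and a carbon-carbon double bond becomes a single bond; the other members are steps that start from one molecule, taken from a public data set and computed anew, that share this pattern. For the class it counts which bonds change and which of them share an atom, nothing else in the molecule; no member has more than 10 non-hydrogen atoms. The reactant is a single open-chain molecule with no charges drawn, and N1 is bonded to one end of the C9-C4 double bond, the cyano group to the other end. As drawn, N1 and the cyano group stand cis across that double bond. N1 reaches across C9 to C4: N1-C4 forms, and in the same step C9-C4 drops to a single bond. No atom leaves or joins, so reactant and product are isomers. New in the product is a three-membered ring of N1, C4 and C9. N1 now bears a formal positive charge beside its methyl group and hydroxyl group, C9 has a formal negative charge beside its hydrogen, and C4 bears its hydrogen, the cyano group and the new bond. N1 and C4 are both drawn as stereocentres. Geometries from B3LYP-D3(BJ)/def2-SVP; on them electronic energies in the gas phase, barriers from the minimum at the reactant end of the path. 86.3 kcal/mol at M06-2X/def2-TZVP, 85.1 kcal/mol at ωB97M-V/def2-TZVP: this step's barrier moves by -1.2 kcal/mol between the two. Among the 96 steps of its class computed alike the median move is -1.2 kcal/mol; between -2.0 kcal/mol and 0.0 kcal/mol lie eight of ten: this step lies inside that span. For a next step computed alike expect the barrier at ωB97M-V/def2-TZVP within 1.2 kcal/mol of its barrier at M06-2X/def2-TZVP plus the class's median: in the class itself that held for eight of ten or more of the steps. This step's own barriers, 86.3 kcal/mol at M06-2X/def2-TZVP and 85.1 kcal/mol at ωB97M-V/def2-TZVP, differ by 1.2 kcal/mol; adding the median gives 85.1 kcal/mol and leaves 0.0 kcal/mol: within the allowance. This step is one of the 96 steps counted.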